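Bonds to make and break, by label, across `CCO[C:9]1=[CH:3][C:2](=O)[C@H:4]1C#N>>CCO/[C:9]([CH:3]=[C:2]=O)=[CH:4]\C#N`: C2-C4 is the one bond that breaks, and no pair of atoms that stand apart in the reactant gets joined. As drawn, from left to right, this step is an electrocyclic ring opening of a cyclobutenone to a vinylketene.

The reactant has a four-membered ring of C2, C3, C9 and C4. C2 is the carbonyl carbon: it carries the oxygen outside the ring and is bonded to C3 and C4. C3 carries one hydrogen and is joined to C9 by the ring double bond. C9 carries the ethoxy group through its oxygen and is joined to C4 by a single bond. C4 is the saturated ring carbon: it carries one hydrogen and the cyano group, and it is a stereocentre as drawn. So the bond that breaks links the carbonyl carbon to the carbon with the cyano group.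

Three further bonds change in the same step. C2-C3 rises to a double bond, C4-C9 rises to a double bond, and C3-C9 drops to a single bond. No bond of the ethoxy group or the cyano group is on that list.

The product is an open chain. C2 now bears the oxygen and C3, with a double bond to each, and that is the new ketene unit. C4 is now an alkene carbon with its hydrogen and the cyano group, and its stereocentre is gone. As drawn, the ethoxy group and the cyano group stand cis across the new C4-C9 double bond.

Geometries from B3LYP-D3(BJ)/def2-SVP; on them electronic energies in the gas phase, barriers from the minimum at the reactant end of the path. This step's barrier is 14.1 kcal/mol at B3LYP-D3(BJ)/def2-SVP and 12.8 kcal/mol at B3LYP-D3(BJ)/def2-TZVP: it moves by -1.3 kcal/mol. Eight of ten of the 91 steps of its class computed alike show a move between -1.9 kcal/mol and -1.1 kcal/mol, with a median of -1.4 kcal/mol: this step lies inside that span. For a next step of this class computed alike: add the class's median to the barrier at B3LYP-D3(BJ)/def2-SVP and allow for 0.5 kcal/mol: so near the sum came to the barrier at B3LYP-D3(BJ)/def2-TZVP in eight of ten or more of these steps. On this step itself 14.1 kcal/mol with the median added gives 12.7 kcal/mol, 0.1 kcal/mol from the 12.8 kcal/mol at B3LYP-D3(BJ)/def2-TZVP: within that allowance.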